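In `CO[C:6]([C+:3](Cl)[CH:8]=[CH2:5])=[CH2:2]>>CO[C:6]1=[C:3](Cl)[CH+:8][CH2:5][CH2:2]1`, the chlorine sits on C3, which carries the formal positive charge, and the methoxy group sits on C6. These two carbons are bonded to each other. C6 also bears the methylene end C2, while C3 is bonded to C8, which is double-bonded to the methylene end C5. The new bond is C5-C2, between the two methylene ends. C6-C2 drops to a single bond, C5-C8 drops to a single bond, and C6-C3 rises to a double bond. The product is drawn with a five-membered ring. Its formal positive charge stands on C8, and the chlorine and the methoxy group stay on the carbons that carried them. As drawn, from left to right, this step is a 4 pi electrocyclic ring closure of a pentadienyl cation.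

How high is the saddle point between these two structures? And what becomes of that height when the kind of energy or the starting point of the count changes? One saddle point can be quoted as several numbers, each correct for its own definition. The level is ωB97M-V/def2-TZVP//B3LYP-D3(BJ)/def2-SVP in the gas phase and the energies are given in electronic energy, unless something else is named; a barrier is counted from the reactant at its lowest located minimum. The step has a barrier in electronic energy above the reactant at its lowest located minimum at ωB97M-V/def2-TZVP//B3LYP-D3(BJ)/def2-SVP in the gas phase that comes to 6.5 kcal/mol.

Zero-point energy comes in next, and the saddle point then stands at a barrier in electronic energy with zero-point energy above the reactant at its lowest located minimum at ωB97M-V/def2-TZVP//B3LYP-D3(BJ)/def2-SVP in the gas phase that comes to 6.2 kcal/mol. Enthalpy is the next kind, with a barrier in enthalpy above the reactant at its lowest located minimum at ωB97M-V/def2-TZVP//B3LYP-D3(BJ)/def2-SVP in the gas phase that comes to 5.7 kcal/mol. Free energy brings a barrier in free energy (harmonic, 1 atm) above the reactant at its lowest located minimum at ωB97M-V/def2-TZVP//B3LYP-D3(BJ)/def2-SVP in the gas phase that comes to 7.0 kcal/mol. As for the shift itself, going from electronic energy to free energy (harmonic, 1 atm) at B3LYP-D3(BJ)/def2-SVP in the gas phase moves the barrier, counted from the reactant at its lowest located minimum, by 0.5 kcal/mol, which counts as about the same.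

The treatment of low modes after Grimme gives each vibration an entropy between that of a harmonic oscillator and that of a free rotor, closer to the rotor the softer the vibration, while zero-point energy and enthalpy stay harmonic. With that treatment the step has a barrier in free energy (low modes after Grimme, 1 atm) above the reactant at its lowest located minimum at ωB97M-V/def2-TZVP//B3LYP-D3(BJ)/def2-SVP in the gas phase that comes to 6.7 kcal/mol. The standard state is the remaining choice. The harmonic treatment then gives a barrier in free energy (harmonic, 1 M) above the reactant at its lowest located minimum at ωB97M-V/def2-TZVP//B3LYP-D3(BJ)/def2-SVP in the gas phase that comes to 7.0 kcal/mol. The treatment after Grimme gives a barrier in free energy (low modes after Grimme, 1 M) above the reactant at its lowest located minimum at ωB97M-V/def2-TZVP//B3LYP-D3(BJ)/def2-SVP in the gas phase that comes to 6.7 kcal/mol.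

From where is the count taken? Everything so far starts from the reactant at its lowest located minimum. The minimum at the reactant end of the path is a starting point of its own, and from it the step has a barrier in electronic energy above the minimum at the reactant end of the path at ωB97M-V/def2-TZVP//B3LYP-D3(BJ)/def2-SVP in the gas phase that comes to 4.8 kcal/mol.

Where does the step lead? The step ends at a reaction energy in electronic energy between the minima at the two ends of the path at ωB97M-V/def2-TZVP//B3LYP-D3(BJ)/def2-SVP in the gas phase that comes to -42.8 kcal/mol. The step also shows a reaction energy in electronic energy between the minima at the two ends of the path at B3LYP-D3(BJ)/def2-SVP in the gas phase that comes to -37.5 kcal/mol.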